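How high is the barrier of the step `C/[CH:1]=[CH:4]/[CH:5]=[CH:3]/Cl.Brc1ccc(C[CH:7]=[O:8])cc1>>C[C@@H:1]1[CH:4]=[CH:5][C@H:3](Cl)[C@@H:7](Cc2ccc(Br)cc2)[O:8]1`, and how does the number change with the kind of energy, the level of theory and the medium?

In the diene, C1 carries the methyl group and C3 the chlorine, with C4 and C5 between them. In the aldehyde, C7 carries a hydrogen and the bromobenzyl group, and O8 is its carbonyl oxygen. The new bonds are C3-C7 and C1-O8, which close a six-membered ring of C1, C4, C5, C3, C7 and O8. C4-C5 rises to a double bond, while C3-C5, C4-C1 and C7-O8 each drop to a single bond. The step drawn here, read from left to right, is a hetero-Diels-Alder reaction of a diene with a heterodienophile.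

The forecaster reasoned that the aldehyde would bring no activation beyond the carbonyl itself. It thought that neither the chlorine nor the methyl group would lower the gap to the carbonyl, but it was mistaken about the methyl group, a weak donor that raises the diene's HOMO and so narrows that gap somewhat. The forecaster argued that spending a carbonyl pi bond on these two new single bonds would be less rewarding than an all-carbon cycloaddition.

For the height of the saddle point, here the level is ωB97M-V/def2-TZVP//B3LYP-D3(BJ)/def2-SVP in the gas phase, energies are told in electronic energy and a barrier is measured from the separated molecules, save where something else is named. The calculation gives a barrier that comes to 19.9 kcal/mol in electronic energy above the separated molecules at ωB97M-V/def2-TZVP//B3LYP-D3(BJ)/def2-SVP in the gas phase. The blind forecast of 31.0 kcal/mol for the barrier in electronic energy above the separated molecules at ωB97M-V/def2-TZVP//B3LYP-D3(BJ)/def2-SVP in the gas phase lies 11.1 kcal/mol over the calculated value.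

The kind of energy comes next. The first correction leads to a barrier that comes to 22.1 kcal/mol in electronic energy with zero-point energy above the separated molecules at ωB97M-V/def2-TZVP//B3LYP-D3(BJ)/def2-SVP in the gas phase. The following kind brings a barrier that comes to 21.1 kcal/mol in enthalpy above the separated molecules at ωB97M-V/def2-TZVP//B3LYP-D3(BJ)/def2-SVP in the gas phase.

The free energy of activation is the difference in free energy between the saddle point and the separated molecules at a chosen temperature and standard state. Its first form is a barrier that comes to 36.4 kcal/mol in free energy (harmonic, 1 atm) above the separated molecules at ωB97M-V/def2-TZVP//B3LYP-D3(BJ)/def2-SVP in the gas phase. The treatment of the low modes leads to a barrier that comes to 37.2 kcal/mol in free energy (low modes after Grimme, 1 atm) above the separated molecules at ωB97M-V/def2-TZVP//B3LYP-D3(BJ)/def2-SVP in the gas phase. The choice of standard state brings a barrier that comes to 34.5 kcal/mol in free energy (harmonic, 1 M) above the separated molecules at ωB97M-V/def2-TZVP//B3LYP-D3(BJ)/def2-SVP in the gas phase. With both choices made, one arrives at a barrier that comes to 35.3 kcal/mol in free energy (low modes after Grimme, 1 M) above the separated molecules at ωB97M-V/def2-TZVP//B3LYP-D3(BJ)/def2-SVP in the gas phase.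

Turning to the level of theory, on the geometries optimised at B3LYP-D3(BJ)/def2-SVP, the saddle point's and those of the minima on both sides, the barrier in electronic energy above the separated molecules in the gas phase comes to 13.6 kcal/mol at B3LYP-D3(BJ)/def2-SVP, 25.9 kcal/mol at B3LYP/6-31G(d), 17.7 kcal/mol at ωB97X-D/def2-SVP and 19.9 kcal/mol at ωB97M-V/def2-TZVP. Each single-point level can also be held against the level of the geometry. Set against B3LYP-D3(BJ)/def2-SVP, B3LYP/6-31G(d)//B3LYP-D3(BJ)/def2-SVP raises the barrier, counted from the separated molecules, by 12.3 kcal/mol; both barriers are in electronic energy in the gas phase. Next, set against B3LYP-D3(BJ)/def2-SVP, ωB97X-D/def2-SVP//B3LYP-D3(BJ)/def2-SVP raises the barrier, counted from the separated molecules, by 4.1 kcal/mol; both barriers are in electronic energy in the gas phase.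

Solvent models come last. Going from the gas phase to a conductor-like polarizable continuum model of toluene at B3LYP-D3(BJ)/def2-SVP, in electronic energy, raises the barrier, counted from the separated molecules, by 1.8 kcal/mol. Then, going from the gas phase to the SMD (solvation model based on density) continuum model of toluene at B3LYP-D3(BJ)/def2-SVP, in electronic energy, raises the barrier, counted from the separated molecules, by 2.4 kcal/mol. For the other solvent, going from the gas phase to a conductor-like polarizable continuum model of acetonitrile at B3LYP-D3(BJ)/def2-SVP, in electronic energy, raises the barrier, counted from the separated molecules, by 3.5 kcal/mol. In its second model, going from the gas phase to the SMD (solvation model based on density) continuum model of acetonitrile at B3LYP-D3(BJ)/def2-SVP, in electronic energy, raises the barrier, counted from the separated molecules, by 3.8 kcal/mol.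

Where does the step lead? The step shows a reaction energy that comes to -22.5 kcal/mol in electronic energy between the minima at the two ends of the path at B3LYP-D3(BJ)/def2-SVP in the gas phase. It also shows a reaction energy that comes to -25.9 kcal/mol in electronic energy between the minima at the two ends of the path at ωB97M-V/def2-TZVP//B3LYP-D3(BJ)/def2-SVP in the gas phase. Last comes a reaction energy that comes to -30.8 kcal/mol in electronic energy between the separate, relaxed molecules of the two sides at ωB97M-V/def2-TZVP//B3LYP-D3(BJ)/def2-SVP in the gas phase. The blind forecast of -14.0 kcal/mol for the reaction energy in electronic energy between the separate, relaxed molecules of the two sides at ωB97M-V/def2-TZVP//B3LYP-D3(BJ)/def2-SVP in the gas phase lies 16.8 kcal/mol over the calculated value.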